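`O=[N+]([O-])c1cccc([C@:6]23[CH:3]=[CH:7][C@H:10]([CH:1]=[CH:2]2)[CH2:4][CH2:9]3)c1`

Which bonds have to be made and broken? Find C6-C9 and C10-C4 in the reaction as drawn, `O=[N+]([O-])c1cccc([C@:6]23[CH:3]=[CH:7][C@H:10]([CH:1]=[CH:2]2)[CH2:4][CH2:9]3)c1>>O=[N+]([O-])c1cccc(-[c:6]2[cH:3][cH:7][cH:10][cH:1][cH:2]2)c1.[CH2:4]=[CH2:9]`. As drawn, from left to right, this step is a retro-Diels-Alder loss of an alkene from a bicyclooctadiene to an arene.

C6-C9 and C10-C4 are single bonds as drawn, and both break. What is the reactant, then? Its core has two bridgehead carbons, C6 and C10, joined by three bridges of two carbons each. In one bridge C3 and C7 share a double bond, in the second C2 and C1 share a double bond, and the third is made of two methylene carbons, C9 and C4, joined by a single bond.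

What sits at the bridgeheads? C6 is bonded to C3, C2 and C9, and its fourth bond goes to a phenyl ring with a nitro group meta to that bond. C10 is bonded to C7, C1 and C4, and its fourth bond goes to hydrogen. No bond of the phenyl ring or of the nitro group changes.

And what is made? C4-C9 rises to a double bond, and those two carbons leave as ethene, each bearing two hydrogens. In the six-membered ring of C6, C3, C7, C10, C1 and C2, you see C6-C3, C6-C2, C7-C10 and C10-C1 gain double-bond character, while C3-C7 and C1-C2, drawn as double bonds in the reactant, become bonds of an arene ring. That new arene ring bears the nitrophenyl group on C6 and one hydrogen on each of its other five carbons.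

Gas phase, electronic energies, barriers from the reactant at its lowest located minimum; the geometries come from B3LYP-D3(BJ)/def2-SVP. Between M06-2X/def2-TZVP and ωB97M-V/def2-TZVP this step's barrier moves by +3.3 kcal/mol: from 30.8 kcal/mol to 34.1 kcal/mol. Among the 112 steps of its class computed alike the median move is +3.2 kcal/mol; between +2.9 kcal/mol and +3.5 kcal/mol lie eight of ten: this step lies inside that span. Add the class's median to a barrier at M06-2X/def2-TZVP: in eight of ten or more of these steps the sum lay within 0.3 kcal/mol of the barrier at ωB97M-V/def2-TZVP; on a next step of the class allow for as much. On this step itself 30.8 kcal/mol with the median added gives 34.0 kcal/mol, 0.1 kcal/mol from the 34.1 kcal/mol at ωB97M-V/def2-TZVP: within that allowance; with nothing added the two barriers lie 3.3 kcal/mol apart; this step is itself among the 112 steps counted.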